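`C[C:5](C)=[O+:1][O-:9].C1CC(C[SH:3])C1`

The bonds to be made and broken are C5-S3, O9-H3 and S3-H3, labelled in the reaction as drawn: `C[C:5](C)=[O+:1][O-:9].C1CC(C[SH:3])C1>>C[C:5](C)([O:1][OH:9])[S:3]CC1CCC1`. As drawn, from left to right, this step is an addition of the S-H bond of a single thiol molecule across a carbonyl oxide, computed in the gas phase. The left side holds two molecules. The carbonyl oxide carries two methyl groups on C5, which is double-bonded to O1; O1 bears the formal positive charge, and the terminal O9 bears the formal negative charge. The thiol has S3 bound to H3 and to a methylene group, and that methylene group is attached to a ring carbon. The ring is a cyclobutane of four carbons, with that methylene group as its one substituent. The right side holds one molecule, in which O1 and O9 carry no formal charge. C5-S3 is a new bond, joining the two fragments. O9-H3 is also a new bond, and it makes O9 the terminal oxygen of a hydroperoxy group. S3-H3 is lost: H3 passes from S3 to O9. C5-O1 drops to a single bond. In the product, C5 bears four single bonds, to the two methyl carbons, to O1 and to S3. S3 links C5 to the methylene group, a sulfide sulfur with two carbon neighbours. The geometries come from B3LYP-D3(BJ)/def2-SVP and stay the same at both levels; a reaction energy is the difference between the separate, relaxed molecules of the two sides; the energies are electronic, in the gas phase. This step's reaction energy reads -34.6 kcal/mol at B3LYP/def2-SVP and -41.9 kcal/mol at B3LYP-D3(BJ)/def2-SVP; the shift is -7.3 kcal/mol. For this class (92 counted steps), the median shift is -8.5 kcal/mol and eight of ten fall between -9.9 kcal/mol and -7.4 kcal/mol; this step is among those counted and lies over that span. As to a further step of the class, the estimate of the reaction energy at B3LYP-D3(BJ)/def2-SVP is the value at B3LYP/def2-SVP less 8.5 kcal/mol, with a margin of 1.4 kcal/mol (how far that span reaches from its median); it is the shift's spread that the margin measures: how near either level comes to the true value is another matter. For this step the rule yields -34.6 kcal/mol less 8.5 kcal/mol, that is -43.1 kcal/mol, where B3LYP-D3(BJ)/def2-SVP gives -41.9 kcal/mol; the difference, 1.2 kcal/mol, is inside the margin; taken over unchanged, the value at B3LYP/def2-SVP would lie 7.3 kcal/mol from the one at B3LYP-D3(BJ)/def2-SVP; a step beyond the span's end nearer the median can still lie inside the margin, which is the span's longer side.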